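`CC(=O)OC[C:1](=O)[O:6]/[C:7](C)=[CH:9]\[C:3](C(F)(F)F)=[O:2]`

You are looking for one bond to be made, O2-C1, and one bond to be broken, O6-C1, in the reaction as drawn: `CC(=O)OC[C:1](=O)[O:6]/[C:7](C)=[CH:9]\[C:3](C(F)(F)F)=[O:2]>>CC(=O)OC[C:1](=O)[O:2]/[C:3](C(F)(F)F)=[CH:9]\[C:7](C)=[O:6]`. As drawn, from left to right, this step is a 1,5-shift of an acyl group between the two oxygens of an enol ester of a 1,3-dicarbonyl compound.

What do you have on the left? Read the reactant from its acyl end. An acetoxy group is bonded to a methylene carbon, and that methylene carbon is bonded to C1. C1 is a carbonyl carbon, and its single bond to O6 is the ester link. O6 stands on C7, which bears a methyl group and a double bond to C9. C9 carries one hydrogen and a single bond to C3. C3 bears a trifluoromethyl group and a double bond to O2.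

Which atoms take part? Count along the chain from O6: O6, C7, C9, C3, O2. That makes five atoms, joined by alternating single and double bonds. C1 is bonded to one end of this chain, O6, and the new bond joins C1 to the other end, O2.

What happens inside the chain? You can read all four changes off the two structures, and they belong to the same step. O2-C3 drops to a single bond, C3-C9 rises to a double bond, C9-C7 drops to a single bond, and C7-O6 rises to a double bond.

What stays as drawn? The methyl group on C7, the trifluoromethyl group on C3, the hydrogen on C9 and the carbonyl oxygen of C1 all keep their bonds. The two inner ends of the chain carry different groups, so the two sides of the arrow are different esters.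

In the product, `C[C:7](=[O:6])/[CH:9]=[C:3](\[O:2][C:1](=O)COC(C)=O)C(F)(F)F`, the ester link is O2-C1, C3 is now an enol carbon bearing O2, and C7 with O6 is now an acetyl carbonyl.

In this class one molecule passes through the saddle point; level, geometries and harmonic frequencies: B3LYP-D3(BJ)/def2-SVP; an ideal gas, 298.15 K, 1 atm; barriers count from the reactant at its lowest located minimum. The Gibbs free energy of activation is the electronic barrier plus the changes in zero-point energy and thermal enthalpy, plus the entropy term, which is minus the temperature times the change in entropy. 14.0 kcal/mol in electronic energy, 14.4 kcal/mol in free energy: a correction of +0.4 kcal/mol. By itself the entropy term is +1.5 kcal/mol: on one molecule's way to the saddle point, translation and nearly all rotation stay as they were. 213 reactions of the class are counted: their median correction is +0.7 kcal/mol, and four of five run from -0.2 kcal/mol to +1.6 kcal/mol; here it lies inside that range. Adding 0.7 kcal/mol to the electronic barrier of each of these reactions gave the one in free energy to within 0.9 kcal/mol in at least four cases in five: the margin to keep. Here: 14.0 kcal/mol plus 0.7 kcal/mol makes 14.7 kcal/mol, against 14.4 kcal/mol computed: 0.3 kcal/mol apart, inside the margin.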